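Begin with what the forecaster could see, and what it could not. You sit in the same seat for now: you get the structures, the list of bonds that change, the level and the medium, and you get no number of the calculation, neither an energy nor a length nor a charge. Here is the reaction as drawn: `CO[C:5]1=[CH:6][C@@H:3](C[Si](C)(C)C)[C:2]1=O>>CO[C:5](/[CH:6]=[CH:3]/C[Si](C)(C)C)=[C:2]=O`.

Read the left side atom by atom. The four-membered ring holds C2, the carbonyl carbon, then C3, the saturated carbon that carries the trimethylsilylmethyl group, then C6, and then C5, which bears the methoxy group and is bonded to C2. C5 and C6 share the ring double bond. What happens on the way to the right side? C2-C3 breaks, C2-C5 rises to a double bond, C6-C3 rises to a double bond and C5-C6 drops to a single bond. On the right, C2 keeps its oxygen and is the central carbon of the ketene, and the trimethylsilylmethyl group still stands on C3. As drawn, from left to right, this step is an electrocyclic ring opening of a cyclobutenone to a vinylketene.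

How high would the forecaster put the climb? It reasoned that the methoxy group on C5 would steady the starting ring through conjugation with the carbonyl, but that premise is mistaken: from C5 the group donates into the ring double bond, toward C6, and not into the carbonyl. The forecaster thought that the same group would also donate into the ketene in the product. The forecaster judged that these two effects would roughly cancel and that the barrier should stay close to that of a plain cyclobutenone. It expected the trimethylsilylmethyl group on C3 to lower the barrier only slightly. The forecaster thought that forming the ketene would make this opening easier than a plain cyclobutene ring opening.

And the transition state? The forecaster pictured C2-C3 stretching toward the separation of C2 and C3 in the product. It reasoned that the transition state would lie roughly midway along that stretch. It concluded that the transition state should be central.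

Now turn to the calculation. It locates a saddle point with a single imaginary frequency of 496i cm-1, and the path has a single stage. Before any energy, you need the convention: unless something else is named, an energy here is an electronic energy at ωB97M-V/def2-TZVP on geometries from B3LYP-D3(BJ)/def2-SVP in the gas phase, and a barrier is counted from the reactant at its lowest located minimum. What separates the two sides of the arrow? Between them stands a reaction energy of 11.5 kcal/mol in electronic energy between the separate, relaxed molecules of the two sides at ωB97M-V/def2-TZVP//B3LYP-D3(BJ)/def2-SVP in the gas phase.

Does a surrounding continuum touch the climb? Going from the gas phase to the SMD (solvation model based on density) continuum model of acetonitrile at B3LYP-D3(BJ)/def2-SVP, in electronic energy, moves the barrier, counted from the reactant at its lowest located minimum, by 0.7 kcal/mol, which counts as about the same. The other solvent comes next: going from the gas phase to the SMD (solvation model based on density) continuum model of toluene at B3LYP-D3(BJ)/def2-SVP, in electronic energy, moves the barrier, counted from the reactant at its lowest located minimum, by 0.6 kcal/mol, which counts as about the same.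

How high is the climb itself, method by method? The barrier in electronic energy above the reactant at its lowest located minimum in the gas phase, always with the saddle point and the minima on both sides as optimised at B3LYP-D3(BJ)/def2-SVP, comes to 27.1 kcal/mol at B3LYP-D3(BJ)/def2-SVP, 31.7 kcal/mol at M06-2X/6-31G(d), 30.4 kcal/mol at PBE0-D3(BJ)/def2-SVP, 28.4 kcal/mol at PBE0-D3(BJ)/def2-TZVP and 30.8 kcal/mol at ωB97M-V/def2-TZVP. The blind forecast of 26.0 kcal/mol for the barrier in electronic energy above the reactant at its lowest located minimum at ωB97M-V/def2-TZVP//B3LYP-D3(BJ)/def2-SVP in the gas phase came out 4.8 kcal/mol too low.

Now look at the breaking bond. The ring starts with a C2-C3 distance of 1.56 Å at the reactant end of the path. The optimised saddle point has a C2-C3 distance of 2.18 Å at the transition state. The forecast of 2.10 Å for C2-C3 came out 0.08 Å too short, which counts as a hit.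

You need two more terms before going on: by bond order is meant the Wiberg bond order in the IAO basis, by charge the IAO charge, at B3LYP-D3(BJ)/def2-SVP. What do the two ends of the breaking bond carry? On one end you find C2 with a charge of 0.34 e at the reactant end of the path and C2 with a charge of 0.29 e at the transition state. On the other end you find C3 with a charge of -0.13 e at the reactant end of the path and C3 with a charge of -0.16 e at the transition state.

How far have the bonds come at the saddle point? Start with the one that breaks: the computed structure has a C2-C3 bond order of 0.41, and C2-C3 has covered 59% of the way to its product bond order. The three bonds that change their order carry a C2-C5 bond order of 1.28, a C6-C3 bond order of 1.33 and a C5-C6 bond order of 1.37. That brings you to the place of the saddle point on the path: the blind forecast that the transition state would be central holds: the transition state is central.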